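Trust nothing but the drawing: `CC(C)(C)[NH:3]/[N:9]=[CH:6]\[CH2:2]C>>CC(C)(C)[N:3]=[N+:9]=[CH-:6].C[CH3:2]`. N3 carries a tert-butyl group and H3. Its neighbour N9 is doubly bonded to C6. C6 bears one hydrogen and C2, a methylene carbon that carries a methyl group. C2-H3 forms, C2-C6 breaks, N3-H3 breaks, and N3-N9 rises to a double bond. At the transition state H3, N3, N9, C6 and C2 form a ring of five atoms.

The forecaster reasoned that the hydrogen must cross a short, bent ring. It reasoned that a saturated carbon-carbon bond must break and that the nitrile imine fragment would carry a costly charge separation. The forecaster assumed that neither the tert-butyl group on N3 nor the methyl group on C2 would help the departing pieces. The forecaster judged that these costs would all go into the barrier. The forecaster argued that products above the reactant would make the transition state late and close to a nitrile imine and a free ethyl fragment. It reasoned that C2-C6 would stretch first, since only that would give C2 the carbanion-like character to attract H3. It thought that H3 would then leave N3 and attach to C2. The forecaster concluded that the path would run in two stages, with the bond rupture leading and the hydrogen transfer finishing past the saddle.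

Before any height is named, a convention: energies are given in electronic energy at B3LYP-D3(BJ)/def2-SVP in the gas phase, unless something else is named, and a barrier is counted from the minimum at the reactant end of the path. Bond changes get one yardstick too: by bond order is meant the Wiberg bond order in the IAO basis.

What do C2-H3, C2-C6 and N3-H3 look like on the way up? At 26% of the stretch of the path in which the bonds change the electronic energy at B3LYP-D3(BJ)/def2-SVP in the gas phase is 56.5 kcal/mol above the minimum at the reactant end of the path, with C2-H3 at 1.82 Å (bond order 0.08), C2-C6 at 2.08 Å (0.78), N3-H3 at 1.03 Å (0.82).

Where, then, is the saddle itself? The transition state comes at 50% of the stretch of the path in which the bonds change. The blind forecast that the transition state would be late does not hold: judged by how far the bond changes have come, the transition state is central.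

How high does that saddle stand? The calculation gives a barrier in electronic energy above the minimum at the reactant end of the path at B3LYP-D3(BJ)/def2-SVP in the gas phase that comes to 82.4 kcal/mol. Beside it stands a barrier in electronic energy above the minimum at the reactant end of the path at ωB97M-V/def2-TZVP//B3LYP-D3(BJ)/def2-SVP in the gas phase that comes to 88.1 kcal/mol. The blind forecast of 62.0 kcal/mol for the barrier in electronic energy above the minimum at the reactant end of the path at B3LYP-D3(BJ)/def2-SVP in the gas phase lies 20.4 kcal/mol under the calculated value.

Where does each of the three bonds pass the midpoint of its change? C2-H3 reaches half of its change at 48% of the stretch of the path in which the bonds change; C2-C6 reaches half of its change at 44% of that stretch; N3-H3 reaches half of its change at 47% of that stretch. As to sequence, the blind forecast that C2-C6 would change before C2-H3 along the path stays open: the calculation does not settle it.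

And along the path, one movement or several? The forecast that the path would run in two stages does not hold: along the path the bonds change in one stage.

How much of C2-C6 and N3-H3 is left past the saddle? At 97% of the stretch of the path in which the bonds change the electronic energy at B3LYP-D3(BJ)/def2-SVP in the gas phase is 60.6 kcal/mol above the minimum at the reactant end of the path, with C2-H3 at 1.09 Å (bond order 0.90), C2-C6 at 2.60 Å (0.04), N3-H3 at 1.84 Å (0.06). At 97% of that stretch the path is not yet at its end: the energy there lies 20.2 kcal/mol above the minimum at the product end of the path. The reaction carries a 40.4 kcal/mol reaction energy in electronic energy between the minima at the two ends of the path at B3LYP-D3(BJ)/def2-SVP in the gas phase.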